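At the reactant end of the path stand the two partners of this case, the amine borane `CCC[NH2+:3][BH3-:9]` and the imine `C[N:4]=[CH2:8]`. As drawn, the whole step reads `CCC[NH2+:3][BH3-:9].C[N:4]=[CH2:8]>>CCC[NH:3][BH2:9].C[NH:4][CH3:8]`. As drawn, from left to right, this step is a transfer of two hydrogens from an amine borane to an imine.

In the amine borane, N3 carries a propyl chain and two hydrogens, one of them named H3, and it is bonded to B9, which carries three hydrogens, one of them named H9. The formal charges are plus on N3 and minus on B9. In the imine, N4 carries a methyl group and is doubly bonded to C8, a methylene end. In the drawn products, N3 and B9 are uncharged and remain bonded to each other, N4 holds the former H3, and C8 holds the former H9, so C8 has become a methyl carbon. Two bonds break, H3-N3 and B9-H9, and two form, H3-N4 and H9-C8. C8-N4 drops to a single bond. The two hydrogens thus pass from one molecule to the other, H3 from nitrogen to nitrogen and H9 from boron to carbon.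

The drawing leaves open where the transition state lies and how high it stands. It also leaves open how the changes at H3 and H9 relate to each other. Two conventions apply to what comes next. Unless something else is named, barriers are counted from the complex of the two partners and given in electronic energy, in the gas phase, at B3LYP-D3(BJ)/def2-SVP. Bond orders are Wiberg bond orders in the IAO basis and charges are IAO charges.

H3 and H9 are the atoms to look at along the path, each with its two bonds. At 24% of the stretch of the path in which the bonds change, the electronic energy at B3LYP-D3(BJ)/def2-SVP in the gas phase is 14.9 kcal/mol above the complex of the two partners, with H3-N4 at 1.58 Å (bond order 0.18), H9-C8 at 1.76 Å (0.14), H3-N3 at 1.07 Å (0.71), B9-H9 at 1.24 Å (0.81).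

Where does the transition state lie? The transition state is reached at 41% of the stretch of the path in which the bonds change. And how far have the four forming and breaking bonds come there? Early or late is judged here by the bond orders: on average the four forming and breaking bonds have come 38% of their way at the transition state (early under 40%, late over 60%), which makes it early; the place on the way, in per cent of the stretch, is a second measure. How high does the path climb? The calculation returns a barrier of 19.2 kcal/mol at B3LYP-D3(BJ)/def2-SVP in the gas phase, in electronic energy, above the complex of the two partners. Beside it stands a barrier of 24.8 kcal/mol at ωB97M-V/def2-TZVP//B3LYP-D3(BJ)/def2-SVP in the gas phase, in electronic energy, above the complex of the two partners.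

Which of the two bonds at H3 has come further at the transition state? H3-N3 and H3-N4 are about equally far along at the transition state. And which of the two bonds at H9? B9-H9 and H9-C8 are about equally far along at the transition state.

The path runs in one stage. Do H3-N4 and H9-C8 change together, or one after the other? Along the path H3-N4 and H9-C8 change together. Where in the stretch is each of these two new bonds half changed? H3-N4 is half changed at 45% of the stretch of the path in which the bonds change, and H9-C8 is half changed at 47% of that stretch.

H3 and H9 are then the atoms to look at again, on N4 and C8. At 77% of the stretch of the path in which the bonds change, the electronic energy at B3LYP-D3(BJ)/def2-SVP in the gas phase is 6.5 kcal/mol below the complex of the two partners, with H3-N4 at 1.02 Å (bond order 0.84), H9-C8 at 1.12 Å (0.84), H3-N3 at 1.83 Å (0.07), B9-H9 at 1.79 Å (0.11).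

The path goes on beyond the point at 77% of that stretch: the energy there is still 15.5 kcal/mol above the minimum at the product end of the path. The calculation assigns the step a reaction energy of -22.0 kcal/mol at B3LYP-D3(BJ)/def2-SVP in the gas phase, in electronic energy, between the minima at the two ends of the path.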